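The bonds that form and break in this step join a ruthenium complex to a ketone, and the whole change reads as follows: `C#C[C@@H]1CC[C@@]2(C)CC[C:4](=[O:6])[C@@H](C)[C@@H]2C1.[RuH:5]1<-2<-3<-4<-5<-6(<-[NH:3](C)CC[O]1)<-[cH]1[cH]2[c]3(C(C)C)[cH]4[cH]6[c]15C>>C#C[C@@H]1CC[C@@]2(C)CC[C@H:4]([OH:6])[C@@H](C)[C@@H]2C1.[Ru:5]<-1<-2<-3<-4<-56(<-[cH]7[cH]5[c]4([cH]3[cH]2[c]71C)C(C)C)[O]CC[N:3]6C`. In the drawing C4-H5 and O6-H3 form while Ru5-H5 and N3-H3 break. As drawn, the step is a transfer of two hydrogens, one from ruthenium and one from nitrogen, to a carbonyl group. The ketone is a bicyclic compound of two fused six-membered rings. Its carbonyl group, C4 double-bonded to O6, belongs to one ring, and the ring carbon bonded to C4 carries a methyl group. A further methyl group sits on a ring-fusion carbon, and an ethynyl group sits on the other ring. Behind coordinates and energies stands the neural network potential OrbMol v2. At the start Ru5 holds cymene and an amino alkoxide. An arrow in the drawing marks a ligand atom that lends electrons to the metal, and arrows from neighbouring carbons stand for one side-on hold. Cymene here is the aromatic ring with a methyl group and an isopropyl group at opposite positions. On the amino alkoxide, N3 carries H3 and a methyl group, and a carbon chain leads from N3 to the oxygen bonded to Ru5, closing a five-membered chelate ring with the metal. H5 sits on Ru5 itself. The moving atoms are H5, on the metal, and H3, on the nitrogen, and C4 and O6 receive them. In the final form, C4 carries the former H5, O6 carries the former H3, and the ketone has become a secondary alcohol, while N3 stays bonded to Ru5. This is a single step of the cycle, from a complex taken as already formed.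

What the drawing leaves open comes as questions. Do the ketone and the complex stay together as one unit, or do they stand apart? The two molecules make up one complex at the start and at the end. Do the hydrogens travel in one passage, or does an intermediate stand between the ends? The path runs through to the alcohol, and it is less sure that no ion pair, with the hydride alone moved, lies on the way behind a saddle point of its own. How far has each hydrogen gone at the transition state, and how are the reacting atoms arranged there?

No bond lengths are given for the start and the end, as too few were checked. At the transition state the hydride lies nearer to carbon than to the metal but still bridges both, and the proton is on the move. Ru5-H5 stands at 1.93 Å at the top of the barrier, and C4-H5 is 1.23 Å at the top of the barrier. N3-H3 reads 1.17 Å at the top of the barrier, and O6-H3 is 1.33 Å at the top of the barrier. The angle Ru5-H5-C4 measures 151° at the top of the barrier, and at the top of the barrier the angle N3-H3-O6 comes to 171°. O6-C4 is 1.33 Å at the top of the barrier, and Ru5-N3 reads 2.11 Å at the top of the barrier.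

OrbMol v2 aims to copy ωB97M-V/def2-TZVPD, and a small network taught at this level on like steps corrected its electronic energies. The electronic energies include no zero-point energy, and a hydrogen moves in this step. What, then, does the step cost? Gas-phase electronic energy is meant, counted from the starting form. The step meets a 16.2 kcal/mol barrier. The start is one located arrangement of the partners, in one conformer, which need not be the lowest. The end lies 1.3 kcal/mol above the start, which leaves 14.9 kcal/mol for the reverse step.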